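`COC[C:6]#[N+:7][N-:9][C:3](c1ccccc1)=[O:5]`

Take C6-O5, C6-N7, C3-O5 and N9-C3: which of these bonds have to be made, and which have to be broken? Read the answer from the structures: `COC[C:6]#[N+:7][N-:9][C:3](c1ccccc1)=[O:5]>>COC[c:6]1[n:7][n:9][c:3](-c2ccccc2)[o:5]1`

As drawn, from left to right, this step is a ring closure of an N-acyl nitrile imine to a 1,3,4-oxadiazole.

What do you have on the left? You have an open chain of five reacting atoms, running C6, N7, N9, C3, O5. C6 is triply bonded to N7. N7 carries a formal positive charge and N9 a formal negative charge. N9 is singly bonded to C3, and C3 is doubly bonded to O5, which makes a carbonyl group at that end of the chain. What sits on the chain beyond these five atoms? C6 bears a methoxymethyl group, and C3 bears a phenyl ring. The two ends of the chain are C6 and O5, and those are the atoms that have to meet.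

How many bonds are new? There is one: C6-O5 forms, and it closes the chain. What has to break outright? Nothing does: the other three bonds keep their atoms and change their order. C6-N7 drops from a triple to a double bond. C3-O5 drops to a single bond. N9-C3 rises to a double bond.

And what do you have on the right? You have a five-membered ring containing two nitrogens and one oxygen, with O5 now bonded to two carbons and the formal charges gone from N7 and N9. The methoxymethyl group stays on C6 and the phenyl ring stays on C3.

Both barriers count from the reactant at its lowest located minimum, at B3LYP-D3(BJ)/def2-SVP in the gas phase, with geometries and harmonic frequencies of that level; in this class one molecule passes through the saddle point.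

The energy that vibrations keep at absolute zero, the zero-point energy, differs between starting point and saddle point: that difference is added.

7.0 kcal/mol in electronic energy, 6.3 kcal/mol with zero-point energy: a correction of -0.7 kcal/mol.

97 reactions counted for the class: a median correction of -0.4 kcal/mol, four in five between -0.5 kcal/mol and -0.3 kcal/mol.

Taking 0.4 kcal/mol off the electronic barrier of each of these reactions gave the one with zero-point energy to within 0.1 kcal/mol in at least four cases in five: the margin to keep.

7.0 kcal/mol less 0.4 kcal/mol leaves 6.6 kcal/mol; computed: 6.3 kcal/mol; the gap, 0.3 kcal/mol, lies outside the margin.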